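`CC(C)=[C:6](O)[C:5]([OH:2])=[CH2:4]`

C6-C4 has to be made and C6-C5 has to be broken in the reaction `CC(C)=[C:6](O)[C:5]([OH:2])=[CH2:4]>>[H]/[O+:2]=[C-:5]/[CH2:4][C:6](O)=C(C)C`. A carbon-carbon bond forms, a carbon-carbon bond breaks, a carbon-oxygen single bond becomes a double bond and a carbon-carbon double bond becomes a single bond: this step and the other members of its class, steps that start from one molecule, taken from a public data set and computed anew, share this pattern of bonds. Of a structure only the changing bonds, and which of them have an atom in common, decide on membership; 10 non-hydrogen atoms is the largest member's size.

What is the molecule that reacts? It is an open-chain diene of six carbons, with a hydroxyl group on each of its two inner carbons.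

Which atoms carry what? C4 is a terminal methylene carbon, joined by a double bond to C5. C5 bears the hydroxyl oxygen O2 and is joined by a single bond to C6. C6 bears the second hydroxyl group and a double bond to a carbon with two methyl groups.

What happens at the three carbons? C6 passes from C5 to the neighbouring C4. In the same step C5-O2 rises to a double bond and C5-C4 drops to a single bond.

What is new in the product? C4 is now a methylene link between C5 and C6. C5 bears two neighbours, C4 and O2, and a formal negative charge; O2, with its hydrogen, bears a formal positive charge.

On geometries from B3LYP-D3(BJ)/def2-SVP throughout: electronic energies in the gas phase, with barriers from the minimum at the reactant end of the path.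

Between B3LYP/def2-SVP and B3LYP-D3(BJ)/def2-SVP this step's barrier moves by +0.4 kcal/mol: from 65.9 kcal/mol to 66.3 kcal/mol. The class's own record, 73 steps computed alike: a median move of -0.4 kcal/mol, eight of ten from -0.9 kcal/mol to +0.3 kcal/mol: this step lies over the upper end of that span. A small median move, -0.4 kcal/mol: the allowance is what to mind; what carries over to a next step computed alike is the barrier at B3LYP/def2-SVP plus the class's median, with an allowance of 0.7 kcal/mol, as an estimate of the barrier at B3LYP-D3(BJ)/def2-SVP: in the class itself that held for eight of ten or more of the steps. Taken as it is, this step's barrier at B3LYP/def2-SVP misses the one at B3LYP-D3(BJ)/def2-SVP by 0.4 kcal/mol; with the median added it reads 65.5 kcal/mol and misses by 0.8 kcal/mol: outside the allowance; for this one step adding the median widens the miss. This step is one of the 73 steps counted.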